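`CO[C:9]([O:3][CH2:2][C:7](c1ccccc1)=[CH2:6])=[S:8]>>CO[C:9](=[O:3])[S:8][CH2:6][C:7](c1ccccc1)=[CH2:2]`

`CO[C:9]([O:3][CH2:2][C:7](c1cccnc1)=[CH2:6])=[S:8]>>CO[C:9](=[O:3])[S:8][CH2:6][C:7](c1cccnc1)=[CH2:2]`

As drawn, from left to right, either reaction is a [3,3] rearrangement of an O-allylic thiono compound to the S-allylic thiolo compound, drawn as one step.

Single change between the two: the group on C7. The phenyl member has a benzene ring there; the 3-pyridyl member has a pyridine ring, with one ring carbon between the ring nitrogen and the carbon bonded to C7. Nothing else differs, so one account of the bonds covers both.

Each reactant: C9 carries a methoxy group, a double bond to S8 and a single bond to O3. O3 leads to the methylene C2, C2 leads to C7, and C7 has a double bond to the terminal methylene C6. The reacting atoms S8, C9, O3, C2, C7 and C6 form a ring of six.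

In both members S8-C6 forms and O3-C2 breaks. C9-O3 rises to a double bond and S8-C9 drops to a single bond. C2-C7 rises to a double bond and C7-C6 drops to a single bond.

The changed group stands directly on C7, a reacting atom that forms no new bond and breaks none; its neighbours are C2 and C6.

Each product keeps the methoxy group on C9 and its ring on C7; S8 links C9 to C6, and C2 is the terminal methylene.

Gaps of 1.0 kcal/mol or less are left uncalled; each structure is the one optimised in the gas phase, with the solvent model added by a single-point calculation; the numbers compared are electronic energies at B3LYP-D3(BJ)/def2-SVP; the zero of both barriers is the reactant at its lowest located minimum.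

The phenyl member's barrier stands at 23.7 kcal/mol and the 3-pyridyl member's at 25.4 kcal/mol in the gas phase; the phenyl member's is the lower by 1.7 kcal/mol.

In a conductor-like polarizable continuum model of acetonitrile the calculation gives 23.1 kcal/mol for the phenyl member and 23.8 kcal/mol for the 3-pyridyl member; the gap, 0.7 kcal/mol, is too close to call.

Set against the gas phase, the conductor-like model of acetonitrile moves the phenyl member's barrier by -0.6 kcal/mol and the 3-pyridyl member's by -1.6 kcal/mol: the gap (the 3-pyridyl member's barrier less the phenyl member's) goes from +1.7 kcal/mol to +0.7 kcal/mol and so moves by 1.0 kcal/mol.

Taking the counted pairs of the class together, 143 pairs of 121 reactions, by size, the median move is 1.6 kcal/mol for a barrier and 0.5 kcal/mol for a gap, and eight gaps of ten move by 1.3 kcal/mol or less; where the gap is called in the gas phase, in 79 pairs, the order holds in the conductor-like model of acetonitrile in 53, turns in none and is too close to call in 26; this pair is one of those counted.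

Where a further pair of the class comes in, the gap in the gas phase carries over to the conductor-like model of acetonitrile as it is, within 1.3 kcal/mol in eight cases of ten; a single barrier is another matter: its median move, 1.6 kcal/mol, is at least twice the gap's, 0.5 kcal/mol; how true the continuum model is lies outside these numbers.

This pair's own move of the gap, 1.0 kcal/mol, lies within the 1.3 kcal/mol that covers eight cases of ten; and the order that is called in the gas phase cannot be called in the conductor-like model of acetonitrile.

How often such an estimate holds was counted on some computed cases of the class; for further cases it may hold less often.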